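The reaction `C[c:8]1[n:9][n:4](-c2ccccc2)[c:5](=O)[o:1]1>>C[C:8]#[N+:9][N-:4]c1ccccc1.O=[C:5]=[O:1]` carries a methyl group on C8, a phenyl group on N4 and an exocyclic oxygen on C5. As drawn, from left to right, this step is a loss of carbon dioxide from a 1,3,4-oxadiazol-2(3H)-one to a nitrile imine. The reactant is a five-membered ring built from O1, C5, N4, N9 and C8: O1 is joined to C5 and to C8, N4 is joined to C5 and to N9, and N9 is joined to C8. C5 is the carbonyl carbon of the ring, bonded to the exocyclic oxygen, to N4 and to O1. C8 stands between O1 and N9. No atom of the reactant carries a formal charge as drawn. The methyl carbon and the phenyl ring bear no labels, and their bonds to C8 and N4 stay in place. Two ring bonds break, C8-O1 and N4-C5. Breaking them divides the ring into two fragments: one holds C5, O1 and the exocyclic oxygen, and the other holds C8, N9 and N4 with the methyl and phenyl groups. The fragment with C5 is carbon dioxide, in which C5-O1 rises to a double bond and C5 bears two doubly bonded oxygen atoms. The other fragment is the open-chain nitrile imine, in which C8-N9 is drawn as a triple bond, N9 carries a formal positive charge and N4 a formal negative charge. Both barriers are electronic energies in the gas phase, counted from the reactant at its lowest located minimum, on geometries from B3LYP-D3(BJ)/def2-SVP. From B3LYP-D3(BJ)/def2-SVP to B3LYP-D3(BJ)/def2-TZVP this step's barrier goes from 54.3 kcal/mol to 51.8 kcal/mol: by -2.5 kcal/mol. The 35 steps of its class computed alike show -2.8 kcal/mol in the median for that change, eight of ten between -3.3 kcal/mol and -2.5 kcal/mol: this step lies at the upper edge of that span. The barrier at B3LYP-D3(BJ)/def2-SVP with the class's median added came within 0.5 kcal/mol of the barrier at B3LYP-D3(BJ)/def2-TZVP in eight of ten or more of these steps: allow for as much on a next step of the class. On this step itself 54.3 kcal/mol with the median added gives 51.5 kcal/mol, 0.3 kcal/mol from the 51.8 kcal/mol at B3LYP-D3(BJ)/def2-TZVP: within that allowance.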